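`[CH2:8]=[CH:6][CH:9]=[CH2:4].CO/[CH:7]=[CH:2]/[N+](=O)[O-]`

Let us start with the ring of six reacting atoms at the saddle point: C8, C6, C9, C4, C2 and C7, in the endo arrangement. We draw the diene `[CH2:8]=[CH:6][CH:9]=[CH2:4]` on the left of the board and its partner `CO/[CH:7]=[CH:2]/[N+](=O)[O-]` on the right. In the partner, C7 bears the methoxy group and C2 bears the nitro group. The product is `CO[C@H:7]1[CH2:8][CH:6]=[CH:9][CH2:4][C@@H:2]1[N+](=O)[O-]`.

We read the changes straight off the drawings. C8-C7 forms, and C4-C2 forms, so two new carbon-carbon bonds close a cyclohexene. Inside the diene, C8-C6 drops to a single bond and C9-C4 drops to a single bond, while C6-C9 rises to a double bond. In the partner, C7-C2 drops to a single bond. Methoxy and nitro end up on neighbouring ring carbons.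

Now we need an energy, and that calls for a convention. For everything we write on the board from here, the level is B3LYP-D3(BJ)/def2-SVP in the gas phase and the energies are given in electronic energy, unless something else is named; a barrier is counted from the separated molecules. The saddle point and the minima on both sides were optimised at this level, and each other level enters as a single point on those geometries. What does the step cost, and what does it give back? For the cost we write a barrier in electronic energy above the separated molecules at B3LYP-D3(BJ)/def2-SVP in the gas phase that comes to 16.2 kcal/mol. For the return we write a reaction energy of -42.9 kcal/mol in electronic energy between the separate, relaxed molecules of the two sides at B3LYP-D3(BJ)/def2-SVP in the gas phase.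

How far does the barrier differ when we put another level on these same structures? We take the levels one name at a time, starting with the one that shares its parent name with the geometry's own. There we get a barrier in electronic energy above the separated molecules at B3LYP/6-31G(d)//B3LYP-D3(BJ)/def2-SVP in the gas phase that comes to 26.3 kcal/mol. Against our starting value, in electronic energy in the gas phase, the change from B3LYP-D3(BJ)/def2-SVP to B3LYP/6-31G(d)//B3LYP-D3(BJ)/def2-SVP raises the barrier, counted from the separated molecules, by 10.0 kcal/mol. The same single points yield a reaction energy of -35.2 kcal/mol in electronic energy between the separate, relaxed molecules of the two sides at B3LYP/6-31G(d)//B3LYP-D3(BJ)/def2-SVP in the gas phase.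

Next on the board come the two levels with the triple-zeta basis. The first of them has a barrier in electronic energy above the separated molecules at M06-2X/def2-TZVP//B3LYP-D3(BJ)/def2-SVP in the gas phase that comes to 21.4 kcal/mol. Set beside the geometry's own level, in electronic energy in the gas phase, the change from B3LYP-D3(BJ)/def2-SVP to M06-2X/def2-TZVP//B3LYP-D3(BJ)/def2-SVP raises the barrier, counted from the separated molecules, by 5.2 kcal/mol. Its companion number is a reaction energy of -43.3 kcal/mol in electronic energy between the separate, relaxed molecules of the two sides at M06-2X/def2-TZVP//B3LYP-D3(BJ)/def2-SVP in the gas phase.

What does the remaining level say about the same step? It comes with a barrier in electronic energy above the separated molecules at ωB97M-V/def2-TZVP//B3LYP-D3(BJ)/def2-SVP in the gas phase that comes to 22.8 kcal/mol. For the two sides of the equation we note a reaction energy of -45.6 kcal/mol in electronic energy between the separate, relaxed molecules of the two sides at ωB97M-V/def2-TZVP//B3LYP-D3(BJ)/def2-SVP in the gas phase. And for the shift, in electronic energy in the gas phase, the change from B3LYP-D3(BJ)/def2-SVP to ωB97M-V/def2-TZVP//B3LYP-D3(BJ)/def2-SVP raises the barrier, counted from the separated molecules, by 6.6 kcal/mol.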